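Step to keep, as drawn: `CC(=O)[N-:9][N+:2](C)=[CH2:1].COC[C:4]#[CH:3]>>COC[C:4]1=[CH:3][N:9](C(C)=O)[N:2](C)[CH2:1]1`. Read off the structures, N9 carries an acetyl group and a formal negative charge, and its neighbour N2 carries a methyl group, a formal positive charge and a double bond to C1, a methylene end with two hydrogens. The step drawn here, read from left to right, is a 1,3-dipolar cycloaddition of an azomethine imine to an alkyne.

The azomethine imine `[CH2:1]=[N+:2](C)[N-:9]C(C)=O` is a chain of three reacting atoms, C1, N2 and N9, with the acetyl group on one end and only hydrogens on the other. The carbonyl carbon of that acetyl group is bonded directly to N9. The other partner, `[CH:3]#[C:4]COC`, is a terminal alkyne. C3 bears one hydrogen, and C4 bears a methylene group that leads on to a methoxy group, which places the ether oxygen two bonds away from C4.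

Two bonds form, each joining one end of the chain to one end of the triple bond. C1 bonds to C4, the alkyne carbon with the substituent, and C1-C4 is a new bond. N9 bonds to C3, the alkyne carbon with the hydrogen, and N9-C3 is a new bond. C1-N2 drops to a single bond, and the triple bond C4-C3 is drawn as a double bond on the product side. Nothing breaks outright.

The product `COC[C:4]1=[CH:3][N:9](C(C)=O)[N:2](C)[CH2:1]1` has a new five-membered ring with its two nitrogens side by side and a carbon-carbon double bond inside the ring. N9 now bears the acetyl group and C3, N2 bears the methyl group and C1, and C4 bears the methoxymethyl side chain and C1. As drawn, this molecule carries no formal charges.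

Counted from the separated molecules: electronic energies, gas phase, geometries from B3LYP-D3(BJ)/def2-SVP throughout. 5.5 kcal/mol at B3LYP-D3(BJ)/def2-SVP, 9.5 kcal/mol at ωB97M-V/def2-TZVP: this step's barrier moves by +4.0 kcal/mol between the two. That move has a median of +4.9 kcal/mol in its class (53 steps computed alike) and runs from +4.2 kcal/mol to +6.0 kcal/mol in eight of ten: this step lies under the lower end of that span. What to allow for on a next step of this class computed alike: 1.1 kcal/mol around the barrier at B3LYP-D3(BJ)/def2-SVP with the class's median added, as in eight of ten or more of these steps. Tried on this step: 10.4 kcal/mol expected, 9.5 kcal/mol found at ωB97M-V/def2-TZVP: off by 0.9 kcal/mol, inside the allowance.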